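`C[C@@H:6]1[CH:2]=[C:3](c2cccc(F)c2)[CH2:5][S:8]1(=O)=O`

A methyl group and one hydrogen sit on C6, a fluorophenyl group with its fluorine meta to the point of attachment sits on C3, and S8 carries two oxygen atoms through double bonds: `C[C@@H:6]1[CH:2]=[C:3](c2cccc(F)c2)[CH2:5][S:8]1(=O)=O>>C/[CH:6]=[CH:2]/[C:3](c1cccc(F)c1)=[CH2:5].O=[S:8]=O`. The step drawn here, read from left to right, is a cheletropic loss of sulfur dioxide from a 3-sulfolene to a diene. The reactant `C[C@@H:6]1[CH:2]=[C:3](c2cccc(F)c2)[CH2:5][S:8]1(=O)=O` is a five-membered ring of four carbons and one sulfur. Starting at S8, the ring runs through C6, C2, C3 and C5 and closes back onto S8. C6 is a stereocentre as drawn. C2 bears one hydrogen and is doubly bonded to C3, and C5 is a methylene group between C3 and S8. The product side holds two separate molecules: the open-chain diene `[CH2:5]=[C:3](/[CH:2]=[CH:6]/C)c1cccc(F)c1` and sulfur dioxide, `O=[S:8]=O`. Two bonds break, C6-S8 and C5-S8, and these are the two links between S8 and carbon. No pair of atoms that stands unbonded in the reactant is bonded in the products. C6-C2 rises to a double bond, C3-C5 rises to a double bond, and C2-C3 drops to a single bond. In the diene, the chain of C6, C2, C3 and C5 has the methyl group on the terminal carbon C6, while the other terminal carbon, C5, is a methylene end. The fluorophenyl group stands on the inner carbon C3. C6 is no stereocentre in the product, and the C6-C2 double bond is drawn trans, with the methyl group on C6 opposite C3 across it.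

Only the level of the energy changes: the geometries are those of B3LYP-D3(BJ)/def2-SVP; electronic energies in the gas phase are used throughout; each reaction energy is taken between the separate, relaxed molecules of the two sides. This step's reaction energy is 17.7 kcal/mol at M06-2X/def2-TZVP and 18.0 kcal/mol at ωB97M-V/def2-TZVP: the reaction energy shifts by +0.3 kcal/mol. Within the class, over 493 counted steps, the median shift is +0.8 kcal/mol, with eight of ten between +0.4 kcal/mol and +1.5 kcal/mol; among those counted, this step lies under that span. With a further step of this class in hand, its reaction energy at M06-2X/def2-TZVP plus 0.8 kcal/mol stands for the one at ωB97M-V/def2-TZVP, give or take 0.7 kcal/mol (how far the span above reaches from its median); such a margin covers the move from one level to the other and says nothing of the error left at the second. This step by the rule: 17.7 kcal/mol plus 0.8 kcal/mol comes to 18.5 kcal/mol, against 18.0 kcal/mol at ωB97M-V/def2-TZVP, a gap of 0.5 kcal/mol, inside the margin; a step beyond the span's end nearer the median can still lie inside the margin, which is the span's longer side.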